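`C[c:1]1c(=O)o[cH:2][cH:9][cH:8]1.OC[C:4]#[CH:5]>>C[C@@:1]12C(=O)O[C@@H:2]([CH:9]=[CH:8]1)[C:4](CO)=[CH:5]2`

`O=c1o[cH:2][cH:9][cH:8][c:1]1C(F)(F)F.OC[C:4]#[CH:5]>>O=C1O[C@H:2]2[CH:9]=[CH:8][C@:1]1(C(F)(F)F)[CH:5]=[C:4]2CO`

One class holds both reactions shown: taken from left to right as drawn, either one is a Diels-Alder reaction of a 2-pyrone with an alkyne.

The single change from one member to the other is the group on C1: a methyl group in the methyl member, a trifluoromethyl group in the trifluoromethyl member. Everything else here goes for both reactions. On the left-hand side stand two molecules. One is the pyrone, whose ring runs from C1 through C8, C9, C2, the ring oxygen and the carbonyl carbon back to C1. The other is the alkyne, with a hydrogen on C5 and a hydroxymethyl group on C4. On the right-hand side stands one bicyclic molecule. It has two new single bonds, C1-C5 and C2-C4, which tie the two alkyne carbons to C1 and C2 of the former pyrone ring. No bond is gone outright: atoms bonded on the left-hand side are still bonded on the right-hand side, and the rest of the change lies in bond multiplicity. Drawn with localised double bonds, the pyrone has them at C1-C8 and C9-C2; each of these drops to a single bond, and C8-C9 rises to a double bond. C5-C4, a triple bond on the left-hand side, is a double bond on the right-hand side. The changed group sits directly on C1, an atom whose bonds change. On the left-hand side its carbon is doubly bonded to C8; on the right-hand side that carbon has four single bonds, one of them the new C1-C5.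

The reaction energies compared are electronic ones, for the gas phase; lower means more negative or less positive, and a lower member is named only where the two differ by more than 1.0 kcal/mol; for both members the reaction energy is taken between the separate, relaxed molecules of the two sides, right-hand side less left-hand side; the structures of reactants and products were optimised once, at B3LYP-D3(BJ)/def2-SVP, and both levels use them.

At B3LYP-D3(BJ)/def2-SVP the reaction energy of the methyl member is -38.1 kcal/mol and that of the trifluoromethyl member -40.7 kcal/mol, so that the trifluoromethyl member lies 2.6 kcal/mol lower.

At B3LYP-D3(BJ)/def2-TZVP, -30.9 kcal/mol is computed as the reaction energy of the methyl member, -32.7 kcal/mol as that of the trifluoromethyl member; the trifluoromethyl member's reaction energy is the lower of the two, by 1.8 kcal/mol.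

The trifluoromethyl member's reaction energy less the methyl member's equals the energy of an exchange on paper, in which the trifluoromethyl member's reaction runs forwards and the methyl member's backwards.

Between B3LYP-D3(BJ)/def2-SVP and B3LYP-D3(BJ)/def2-TZVP the shifts in reaction energy are +7.2 kcal/mol for the methyl member, +8.0 kcal/mol for the trifluoromethyl member; that takes the difference from -2.6 kcal/mol to -1.8 kcal/mol: a change of 0.8 kcal/mol.

For this class the count runs over 533 pairs, which draw on 315 reactions: 0.5 kcal/mol is the median size of a difference's change, 7.0 kcal/mol that of a reaction energy's shift; in eight pairs out of ten the change is 1.0 kcal/mol or less; a lower member is named at B3LYP-D3(BJ)/def2-SVP in 414 pairs; at B3LYP-D3(BJ)/def2-TZVP that member stays lower in 377, gives way in none, and the call is too close in 37; this pair was itself counted.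

On a further pair from this class, estimate the difference at B3LYP-D3(BJ)/def2-TZVP by the one at B3LYP-D3(BJ)/def2-SVP; eight times out of ten the two lie within 1.0 kcal/mol; the ranking is kept in 377 of 414 ranked pairs; the 0.5 kcal/mol of a difference compares with 7.0 kcal/mol for a reaction energy on its own: at least double; what is measured is the change of level, not the error of either level.

In this pair the difference changes by 0.8 kcal/mol, within the rule's 1.0 kcal/mol; at B3LYP-D3(BJ)/def2-SVP as at B3LYP-D3(BJ)/def2-TZVP, the lower reaction energy belongs to the trifluoromethyl member.

How often such an estimate holds was counted on some computed cases of the class; for further cases it may hold less often.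

On the same geometries the more reliable ωB97M-V/def2-TZVP gives reaction energies of -40.1 kcal/mol for the methyl member and -42.2 kcal/mol for the trifluoromethyl member.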